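`CCC[CH2:8][CH2:3][N+:7](C)(C)[O-:2]`

Bonds to sort out here: H8-O2 has to form, H8-C8 and C3-N7 have to break, and all of it reads off `CCC[CH2:8][CH2:3][N+:7](C)(C)[O-:2]>>CCC[CH:8]=[CH2:3].C[N:7](C)[OH:2]`. The step drawn here, read from left to right, is a Cope elimination.

Left side, a single molecule: `CCC[CH2:8][CH2:3][N+:7](C)(C)[O-:2]`, an amine oxide with a straight five-carbon chain on nitrogen. N7 carries four groups, namely two methyl groups, O2 and the chain through C3, and it has the formal plus charge. O2 is attached to N7 alone and has the formal minus charge, so the molecule is neutral overall, with the two charges on neighbouring atoms. Along the chain, C3 is the methylene carbon bonded to N7, and C8 is the next methylene carbon, bonded to C3. C8 has two hydrogens, one of them H8, and a propyl group. C3 has two hydrogens of its own. The propyl group, the two methyl groups and the hydrogens on C3 keep all their bonds. O2 and C8 are separated by N7 and C3, and no second molecule is drawn on the left, so H8 passes from C8 to O2 within the one molecule.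

The right side has two molecules. In `[CH2:3]=[CH:8]CCC`, C8-C3 rises to a double bond: C3 is now a terminal methylene carbon, and C8 bears one hydrogen and the propyl group. In `C[N:7](C)[OH:2]`, O2 bears the former H8, and N7 is attached to O2 and the two methyl groups, with no formal charge.

Both barriers are electronic energies in the gas phase, counted from the reactant at its lowest located minimum, on geometries from B3LYP-D3(BJ)/def2-SVP. The barrier of this step: 18.2 kcal/mol at B3LYP/def2-SVP; 19.7 kcal/mol at B3LYP-D3(BJ)/def2-SVP; the move, +1.5 kcal/mol. Of its class 58 steps are computed alike: for them that move has a median of +0.6 kcal/mol, and eight of ten lie between -0.2 kcal/mol and +1.3 kcal/mol: this step lies over the upper end of that span. A next step of this class computed alike: its barrier at B3LYP/def2-SVP plus the class's median, give or take 0.8 kcal/mol, is what to expect at B3LYP-D3(BJ)/def2-SVP: it held in eight of ten or more of these steps. For this step the sum is 18.8 kcal/mol and the barrier at B3LYP-D3(BJ)/def2-SVP 19.7 kcal/mol: 0.9 kcal/mol apart, outside the allowance; with nothing added the two barriers lie 1.5 kcal/mol apart; this step is itself among the 58 steps counted. This step's barrier is better taken from ωB97M-V/def2-TZVP, which on the same geometries gives 27.8 kcal/mol.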